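How much energy does the transition state of this step demand? We put the reaction on the board: `O=S(C)(c1nc2c([nH]c(=O)n2[C@H](c2ccccc2)C)[n:2]c1)=O.[Br:8][CH2:7]C=C>>c1c([C@H](C)n2c3c([nH]c2=O)[n+:2](cc(n3)S(=O)(=O)C)[CH2:7]C=C)cccc1.[Br-:8]`.

In kind, the step is a halide displacement at carbon by a pyridine-type nitrogen.

Let us read the drawing slowly. The substrate has a six-membered ring holding two nitrogens, fused to a five-membered ring that carries a carbonyl group and the phenylethyl group. N2 is one of the two nitrogens of the six-membered ring. Its neighbours are a fusion carbon and a ring carbon bearing hydrogen, and the methylsulfonyl group stands on the next ring carbon beyond that one. In the allyl bromide, C7 is the methylene carbon between Br8 and the vinyl group. Two bonds are at stake: N2-C7 forms and C7-Br8 breaks. In the product, N2 carries a formal positive charge and Br8 is a bromide anion.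

How long are these two bonds at the transition state, and how does that compare with the two sides? For reference, we hold a C7-Br8 distance of 1.96 Å at the path's reactant end beside N2-C7 at 1.49 Å at the end of the path. Our middle picture has lengths of 1.89 Å for N2-C7 and 2.59 Å for C7-Br8 at the saddle point. How do N2, C7 and Br8 line up in that structure? We find an angle N2-C7-Br8 of 159° in the transition structure.

GFN2-xTB provided charges and Wiberg bond orders. What do the two bonds look like in those terms? We read N2-C7 with a bond order of 0.39 in the transition state and C7-Br8 with a bond order of 0.39. Which way does charge move between the two molecules? Here the substrate has given up charge at the saddle point, and the allyl bromide has taken up charge at the transition state.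

Now we come to the energy.

Behind coordinates and energies stands OrbMol v2, a neural network potential.

Values are gas-phase electronic energy, counted from the partners' complex, where nothing else is named. In the calculation, this step carries a 35.9 kcal/mol barrier. One initial conformer lies behind the barrier. The potential was trained to match ωB97M-V in def2-TZVPD.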